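In `C/[N+:9]([CH2-:2])=[CH:5]\C#N.C1CC1[CH:7]=[CH2:1]>>C[N:9]1[CH2:2][CH2:1][C@H:7](C2CC2)[C@H:5]1C#N`, the open-chain molecule on the left has C2 as a methylene end with a formal negative charge, bound to N9, which carries a formal positive charge and a methyl group; N9 also has a double bond to C5, and C5 bears a hydrogen and a cyano group. In the second molecule, C7 bears a hydrogen and a cyclopropyl group and has a double bond to C1, a terminal methylene carbon. As drawn, from left to right, this step is a 1,3-dipolar cycloaddition of an azomethine ylide to an alkene. The product is a neutral, saturated five-membered ring holding one nitrogen atom. Two new carbon-carbon bonds stand on the product side: C5-C7 forms between the carbon with the cyano group and the carbon with the cyclopropyl group, and C2-C1 forms between the two methylene carbons. C7-C1 drops to a single bond. The carbon-nitrogen double bond of the ylide is gone as well, and a single bond joins that nitrogen to the cyano-bearing carbon in the product. C5 and C7 are adjacent stereocentres, each drawn with a defined configuration.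

A reaction energy is the difference between the separate, relaxed molecules of the two sides; one set of geometries, optimised at B3LYP-D3(BJ)/def2-SVP, serves both levels; the comparison is of electronic energies in the gas phase. This step's reaction energy is -57.2 kcal/mol at B3LYP-D3(BJ)/def2-SVP and -50.9 kcal/mol at B3LYP-D3(BJ)/def2-TZVP: a shift of +6.3 kcal/mol. Over 449 counted steps of this class, the same change of level shifts the reaction energy by +6.7 kcal/mol in the median, by +5.9 kcal/mol to +8.0 kcal/mol in eight of ten; this step is among those counted and lies inside that span. For a further step of this class, the reaction energy at B3LYP-D3(BJ)/def2-TZVP is estimated as the one at B3LYP-D3(BJ)/def2-SVP plus 6.7 kcal/mol, usually to within 1.3 kcal/mol, that span's farthest reach from its median; such a margin covers the move from one level to the other and says nothing of the error left at the second. Worked on this step, -57.2 kcal/mol plus 6.7 kcal/mol makes -50.5 kcal/mol, where B3LYP-D3(BJ)/def2-TZVP gives -50.9 kcal/mol, 0.4 kcal/mol away, inside the margin.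

How often such an estimate holds was counted on some computed cases of the class; for further cases it may hold less often.

For steps of this kind the more reliable ωB97M-V/def2-TZVP puts the reaction energy about 14 kcal/mol lower than B3LYP-D3(BJ)/def2-TZVP does, which would make it about -65 kcal/mol for this step.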